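The question is how high the barrier of the step `C[Si](C)(C)C/[N:8]=[CH:9]/[CH:2]=[N+:6]=[N-:4]>>C[Si](C)(C)C[n:8]1[cH:9][cH:2][n:6][n:4]1` is, and what that number means.

N8 carries the trimethylsilylmethyl group and is drawn double-bonded to C9, which bears one hydrogen. C9 is joined to C2, which also bears one hydrogen and carries the diazo group, with N6 in the middle of that group and N4 at its end. The new bond N8-N4 forms between the two ends of this chain. The product holds a five-membered ring. The step drawn here, read from left to right, is a ring closure of an alpha-diazoimine to a 1,2,3-triazole.

The forecaster reasoned that the chain would need only a turn about C9-C2 to bring N8 and N4 close. It expected that turn to cost a little above the lowest minimum of the reactant. It reasoned that the lone pair on N8 would be an adequate partner for N4. The forecaster thought the trimethylsilylmethyl group would change little. The forecaster concluded that the closure would be easy with the cost of the turn included. The forecaster expected the reaction energy to be strongly negative because a high-energy diazo group would be traded for a new ring bond.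

Now the numbers. Unless something else is named, an energy here is an electronic energy at ωB97M-V/def2-TZVP on geometries from B3LYP-D3(BJ)/def2-SVP in the gas phase, and a barrier is counted from the reactant at its lowest located minimum. For this closure the calculation finds a barrier of 9.2 kcal/mol in electronic energy above the reactant at its lowest located minimum at ωB97M-V/def2-TZVP//B3LYP-D3(BJ)/def2-SVP in the gas phase. The blind forecast of 12.0 kcal/mol for the barrier in electronic energy above the reactant at its lowest located minimum at ωB97M-V/def2-TZVP//B3LYP-D3(BJ)/def2-SVP in the gas phase came out 2.8 kcal/mol too high.

The same saddle point can be quoted in other kinds of energy. The first move in the series brings a barrier of 9.3 kcal/mol in electronic energy with zero-point energy above the reactant at its lowest located minimum at ωB97M-V/def2-TZVP//B3LYP-D3(BJ)/def2-SVP in the gas phase. Next in the series stands a barrier of 8.6 kcal/mol in enthalpy above the reactant at its lowest located minimum at ωB97M-V/def2-TZVP//B3LYP-D3(BJ)/def2-SVP in the gas phase. The free energy of activation is the difference in Gibbs free energy between the saddle point and the reactant, the quantity that enters the rate of a step. For that quantity the calculation has a barrier of 10.2 kcal/mol in free energy (harmonic, 1 atm) above the reactant at its lowest located minimum at ωB97M-V/def2-TZVP//B3LYP-D3(BJ)/def2-SVP in the gas phase. A different treatment of the low modes leads to a barrier of 10.0 kcal/mol in free energy (low modes after Grimme, 1 atm) above the reactant at its lowest located minimum at ωB97M-V/def2-TZVP//B3LYP-D3(BJ)/def2-SVP in the gas phase. The standard state comes next, with a barrier of 10.2 kcal/mol in free energy (harmonic, 1 M) above the reactant at its lowest located minimum at ωB97M-V/def2-TZVP//B3LYP-D3(BJ)/def2-SVP in the gas phase and a barrier of 10.0 kcal/mol in free energy (low modes after Grimme, 1 M) above the reactant at its lowest located minimum at ωB97M-V/def2-TZVP//B3LYP-D3(BJ)/def2-SVP in the gas phase.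

Where does the count begin? Taken from its other starting point, the step shows a barrier of 9.2 kcal/mol in electronic energy above the minimum at the reactant end of the path at ωB97M-V/def2-TZVP//B3LYP-D3(BJ)/def2-SVP in the gas phase.

Where does the step lead? The smaller basis gives a -23.4 kcal/mol reaction energy in electronic energy between the minima at the two ends of the path at B3LYP-D3(BJ)/def2-SVP in the gas phase. The path ends with a -28.0 kcal/mol reaction energy in electronic energy between the minima at the two ends of the path at ωB97M-V/def2-TZVP//B3LYP-D3(BJ)/def2-SVP in the gas phase. The step has a -28.1 kcal/mol reaction energy in electronic energy between the separate, relaxed molecules of the two sides at ωB97M-V/def2-TZVP//B3LYP-D3(BJ)/def2-SVP in the gas phase. The blind forecast of -35.0 kcal/mol for the reaction energy in electronic energy between the separate, relaxed molecules of the two sides at ωB97M-V/def2-TZVP//B3LYP-D3(BJ)/def2-SVP in the gas phase came out 6.9 kcal/mol too low.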